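Look at what the forecaster had in front of it: `C[O:4][CH:3]1N[NH:1][C:5]1(C)C>>C[O:4][C:5](C)(C)[CH:3]1N[NH:1]1`. The forecaster pictured a double walk across one carbon-carbon bond: O4 would move from C3 to C5 while N1 would move from C5 to C3. Now read the drawing with me. The reactant is a four-membered ring of C3, C5, N1 and the second nitrogen; C3 carries the methoxy oxygen O4 and C5 carries two methyl groups. The product has a three-membered ring of C3, N1 and the second nitrogen, and C5 stands outside that ring with O4 and both methyls. So C3-O4 and C5-N1 break, while C3-N1 and C5-O4 form.

How high should such a swap be, if all you have is the drawing? The forecaster reasoned that an exchange of two single bonds would have a high intrinsic barrier. It reasoned that two strong bonds would have to be partly broken at once, in a bridged geometry with poor overlap. The forecaster expected some help from the substituents. The methyl groups should make C5 willing to accept the oxygen, and the forecaster mistakenly supposed that the oxygen lone pair should donate into C3 as that bond broke (O4 is the group leaving C3, and the donor that stays there is the second nitrogen). The forecaster judged that this help would ease the barrier only in part, and from there it guessed a single figure.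

And the bridge itself? The forecaster reasoned that O4 should sit almost evenly between C3 and C5 because the breaking and forming bonds would be of one type. It expected the distance to C5 to be slightly the shorter because the methyl groups should stabilise positive charge there. What about the look of the saddle point? The forecaster argued that the two ring sizes should roughly balance and that the tertiary ether should be favourable. It concluded that the reaction should be close to thermoneutral, so the transition state should be central.

Now leave the drawing and turn to the calculation. It locates a saddle point with a single imaginary frequency of 696i cm-1, and the path runs in one stage. How high is that saddle point? One convention comes first: energies are given in electronic energy at ωB97M-V/def2-TZVP//B3LYP-D3(BJ)/def2-SVP in the gas phase, unless something else is named, and a barrier is counted from the minimum at the reactant end of the path. On the geometries optimised at B3LYP-D3(BJ)/def2-SVP, the saddle point's and those of the minima on both sides, the barrier in electronic energy above the minimum at the reactant end of the path in the gas phase comes to 78.7 kcal/mol at B3LYP-D3(BJ)/def2-SVP, 86.8 kcal/mol at M06-2X/def2-TZVP and 84.2 kcal/mol at ωB97M-V/def2-TZVP. The blind forecast of 40.0 kcal/mol for the barrier in electronic energy above the minimum at the reactant end of the path at ωB97M-V/def2-TZVP//B3LYP-D3(BJ)/def2-SVP in the gas phase lies 44.2 kcal/mol under the calculated value.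

Next, the oxygen between its two carbons. For the bond being made, the path offers a C5-O4 distance of 1.43 Å at the product end of the path and a C5-O4 distance of 2.04 Å at the transition state. The forecast of 1.98 Å for C5-O4 is 0.06 Å shorter than the calculated value and counts as a hit. The oxygen's old bond has a C3-O4 distance of 1.39 Å at the reactant end of the path and a C3-O4 distance of 1.82 Å at the transition state. The forecast of 2.00 Å for C3-O4 is 0.18 Å longer than the calculated value. Side by side, C3-O4 at the transition state, 1.82 Å, is shorter than C5-O4, 2.04 Å. The guess that the distance to C5 would be slightly the shorter does not hold.

What about N1? Its old bond has a C5-N1 distance of 1.51 Å at the reactant end of the path and a C5-N1 distance of 2.42 Å at the transition state. Its new bond has a C3-N1 distance of 1.99 Å and a C3-N1 distance of 1.44 Å at the product end of the path. And what does the imaginary mode move? Of the stretching of the four forming and breaking bonds in the imaginary mode, C3-O4 makes up 44%, and of the stretching of the four forming and breaking bonds in the imaginary mode, C3-N1 makes up 30%.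

How far has each bond come at the saddle point? By bond order is meant the Wiberg bond order in the IAO basis, by charge the IAO charge, at B3LYP-D3(BJ)/def2-SVP. For the two bonds being made, the bond order of C3-N1 at the transition state, 0.30, and that of C5-O4, 0.33, are about the same. For the two old bonds, the bond order of C3-O4 at the transition state, 0.43, is larger than that of C5-N1, 0.23. On the forming side, C3-N1 has covered 29% of the way to its product bond order at the transition state, and C5-O4 has covered 32% of the way to its product bond order. On the breaking side, C3-O4 has covered 59% of the way to its product bond order, and C5-N1 has covered 77% of the way to its product bond order. You can read the sequence from this: along the path C5-N1 changes before C5-O4, and along the path C3-N1 lags behind C5-N1. The four forming and breaking bonds have made 49% of their change in bond order on average at the transition state, with a synchronicity of 0.75 at the transition state. The blind forecast that the transition state would be central holds: the saddle point is central.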